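On seeing the reactant `C/[C:2]([O:7]O)=[CH:5]/[C:8](=O)O`, the forecaster pictured the four reacting atoms C8, C5, C2 and O7 drawn into a small ring. The drawn structures say which bonds change. C8-O7 forms, C8-C5 breaks and C2-O7 breaks. In the products `C[C:2]#[CH:5]` and `O=[C:8](O)[O:7]O`, C2 and C5 share a triple bond, and O7 sits on the carboxyl carbon C8.

The forecaster reasoned that a ring this small would give poor overlap between the changing bonds. It argued that the two alkyne carbons would have to bend their substituents toward a line while the migrating group was still attached. The forecaster thought that the electrophilic carboxyl carbon should help somewhat, and that the weak oxygen-oxygen bond should make the peroxide oxygen a fair acceptor. The methyl group was thought to be a spectator. The activation was expected to be large, above the usual pericyclic range. The forecaster assumed that an alkyne pi bond would be a poor exchange for a carbon-carbon sigma bond. It reasoned that the transition state should therefore lie beyond the middle of the change, and that both breaking bonds should be stretched there, the carbon-carbon bond further than the carbon-oxygen bond.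

The RGD1 data set gives the saddle point and the energies: electronic energies at B3LYP-D3/TZVP in the gas phase, each side as the set optimised it, each molecule on its own. Ours, on the set's geometries, are the bond orders (Wiberg, IAO basis) and the IAO charges, at B3LYP-D3(BJ)/def2-SVP. The set assigned the saddle point to this reaction with a trained classifier, and it reports no path followed from it at a DFT level.

The geometry of the four-membered ring of reacting atoms comes before the energies. In the optimised saddle point the forming bond appears as C8-O7 measuring 1.55 Å at the transition state. The breaking carbon-carbon bond is found as C8-C5 measuring 1.77 Å. For this bond, the forecast of 2.10 Å for C8-C5 is 0.33 Å longer than the calculated value. The breaking carbon-oxygen bond is found as C2-O7 measuring 2.12 Å. The forecast of 1.90 Å for C2-O7 is 0.22 Å shorter than the calculated value.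

The bond orders describe the same picture in another measure: the bond order of C2-O7 at the transition state, 0.22, is smaller than that of C8-C5, 0.55. The new bond appears as C8-O7 with a bond order of 0.70 at the transition state, and the carbon-carbon multiple bond as C2-C5 with a bond order of 2.24. On how far each breaking bond has come: C2-O7 stands at 79% of its change in bond order, and C8-C5 stands at 44% of its change in bond order. For the forming bond, C8-O7 stands at 68% of its change in bond order. Over the whole set, the three forming and breaking bonds have made 63% of their change in bond order on average. As to where the saddle point lies between the two sides, the blind forecast that the transition state would be late holds: the saddle point is late.

The energies remain. The calculation assigns the step a reaction energy of 39.3 kcal/mol. The way back has a reverse barrier of 44.1 kcal/mol above the separate products. In the forward direction the saddle point stands as an 83.4 kcal/mol barrier above the reactant. On that height, the blind forecast of 55.0 kcal/mol for the barrier lies 28.4 kcal/mol under the calculated value.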